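`O=[c:5]1[o:1][c:4](-c2cccc(C3CC3)c2)[n:3][s:2]1`

The reactant is a five-membered ring of one oxygen, one sulfur, one nitrogen and two carbons. C5 lies between O1 and S2 and carries the exocyclic carbonyl oxygen. C4 lies between O1 and N3 and bears the aryl ring, whose cyclopropyl group stands meta to that attachment. The step as drawn is `O=[c:5]1[o:1][c:4](-c2cccc(C3CC3)c2)[n:3][s:2]1>>O=[C:5]=[O:1].c1cc(C2CC2)cc([C:4]#[N+:3][S-:2])c1`. The step drawn here, read from left to right, is a loss of carbon dioxide from a 1,3,4-oxathiazol-2-one to a nitrile sulfide. Two ring bonds break, C4-O1 and S2-C5. C5-O1 gains double-bond character, and the right-hand side draws C4-N3 as a triple bond.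

The forecaster reasoned that the two ring bonds must weaken together. The forecaster expected the very stable carbon dioxide to pull the transition state along and keep the barrier from being extreme. The forecaster expected little stabilisation of the transition state from the high-energy nitrile sulfide. Conjugation of the aryl group with the developing triple bond should lower the barrier slightly, and the weakly donating cyclopropyl group should do the same. The forecaster reasoned that the strong bonds of carbon dioxide would be set against the lost ring delocalisation and a weakly bound sulfur-nitrogen dipole. The forecaster concluded that the fragmentation should be uphill in electronic energy.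

For what follows, barriers are counted from the reactant at its lowest located minimum; unless something else is named they are given in electronic energy, in the gas phase, at ωB97M-V/def2-TZVP//B3LYP-D3(BJ)/def2-SVP. The calculation places the saddle point at a 40.7 kcal/mol barrier in electronic energy above the reactant at its lowest located minimum at ωB97M-V/def2-TZVP//B3LYP-D3(BJ)/def2-SVP in the gas phase. The blind forecast of 33.0 kcal/mol for the barrier in electronic energy above the reactant at its lowest located minimum at ωB97M-V/def2-TZVP//B3LYP-D3(BJ)/def2-SVP in the gas phase came out 7.7 kcal/mol too low.

The same saddle point can be quoted in other kinds of energy. With zero-point energy included, the step has a 38.7 kcal/mol barrier in electronic energy with zero-point energy above the reactant at its lowest located minimum at ωB97M-V/def2-TZVP//B3LYP-D3(BJ)/def2-SVP in the gas phase. The enthalpy scale gives a 39.2 kcal/mol barrier in enthalpy above the reactant at its lowest located minimum at ωB97M-V/def2-TZVP//B3LYP-D3(BJ)/def2-SVP in the gas phase. The next quantity is the one that transition state theory ties to the rate constant. The harmonic treatment yields a 37.4 kcal/mol barrier in free energy (harmonic, 1 atm) above the reactant at its lowest located minimum at ωB97M-V/def2-TZVP//B3LYP-D3(BJ)/def2-SVP in the gas phase. Changing the standard state brings a 37.4 kcal/mol barrier in free energy (harmonic, 1 M) above the reactant at its lowest located minimum at ωB97M-V/def2-TZVP//B3LYP-D3(BJ)/def2-SVP in the gas phase. Low modes treated after Grimme give a 37.9 kcal/mol barrier in free energy (low modes after Grimme, 1 atm) above the reactant at its lowest located minimum at ωB97M-V/def2-TZVP//B3LYP-D3(BJ)/def2-SVP in the gas phase. The second standard state then gives a 37.9 kcal/mol barrier in free energy (low modes after Grimme, 1 M) above the reactant at its lowest located minimum at ωB97M-V/def2-TZVP//B3LYP-D3(BJ)/def2-SVP in the gas phase.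

The level of theory is the next thing to vary. On the geometries optimised at B3LYP-D3(BJ)/def2-SVP, the saddle point's and those of the minima on both sides, the barrier in electronic energy above the reactant at its lowest located minimum in the gas phase comes to 33.3 kcal/mol at B3LYP-D3(BJ)/def2-SVP, 34.0 kcal/mol at B3LYP/6-31G(d), 40.7 kcal/mol at M06-2X/6-31G(d), 37.4 kcal/mol at ωB97X-D/6-311+G(d,p) and 40.7 kcal/mol at ωB97M-V/def2-TZVP. Taking the geometry's own level as reference, going from B3LYP-D3(BJ)/def2-SVP to B3LYP/6-31G(d)//B3LYP-D3(BJ)/def2-SVP, in electronic energy in the gas phase, moves the barrier, counted from the reactant at its lowest located minimum, by 0.7 kcal/mol, which counts as about the same. In the same comparison, going from B3LYP-D3(BJ)/def2-SVP to M06-2X/6-31G(d)//B3LYP-D3(BJ)/def2-SVP, in electronic energy in the gas phase, raises the barrier, counted from the reactant at its lowest located minimum, by 7.4 kcal/mol. Likewise, going from B3LYP-D3(BJ)/def2-SVP to ωB97X-D/6-311+G(d,p)//B3LYP-D3(BJ)/def2-SVP, in electronic energy in the gas phase, raises the barrier, counted from the reactant at its lowest located minimum, by 4.0 kcal/mol.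

There remains the question of where the step leads. The path ends with a reaction energy of 16.9 kcal/mol in electronic energy between the minima at the two ends of the path at ωB97M-V/def2-TZVP//B3LYP-D3(BJ)/def2-SVP in the gas phase. It also shows a reaction energy of 8.1 kcal/mol in electronic energy between the minima at the two ends of the path at B3LYP-D3(BJ)/def2-SVP in the gas phase. The calculation finds a reaction energy of 21.8 kcal/mol in electronic energy between the separate, relaxed molecules of the two sides at ωB97M-V/def2-TZVP//B3LYP-D3(BJ)/def2-SVP in the gas phase. The blind forecast of 7.0 kcal/mol for the reaction energy in electronic energy between the separate, relaxed molecules of the two sides at ωB97M-V/def2-TZVP//B3LYP-D3(BJ)/def2-SVP in the gas phase came out 14.8 kcal/mol too low.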